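`C/[CH:6]=[CH:8]/[CH:9]=[CH2:5].O=C[C:2](Br)=[CH2:3]`

Two new bonds have to be made: C5-C3 and C6-C2 form on the ortho paths, C5-C2 and C6-C3 form on the meta paths. In both pairings C5-C9 drops to a single bond, C8-C6 drops to a single bond, C3-C2 drops to a single bond, and C9-C8 rises to a double bond. These atoms belong to two molecules. The diene `C/[CH:6]=[CH:8]/[CH:9]=[CH2:5]` has C5 as its methylene end and C6 as the carbon with the methyl group. The alkene `O=C[C:2](Br)=[CH2:3]` has C2, bearing the bromine and the aldehyde group, and C3, its methylene end. Each pairing closes a six-membered ring that keeps one double bond, between C8 and C9.

Each pairing goes by two names, exo and endo, which gives four paths from one pair of starting structures. The exo ortho path ends in `C[C@H]1C=CCC[C@]1(Br)C=O`, the endo ortho path in `C[C@H]1C=CCC[C@@]1(Br)C=O`, the exo meta path in `C[C@H]1C=CC[C@](Br)(C=O)C1` and the endo meta path in `C[C@H]1C=CC[C@@](Br)(C=O)C1`. All four transition states have the reacting atoms in a ring of six atoms, with the aldehyde's carbonyl group s-cis to the C3-C2 double bond.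

Two measures go with each forming bond, its length and its bond order; by bond order is meant the Wiberg bond order in the IAO basis, at B3LYP-D3(BJ)/def2-SVP. What is open can be put as questions. How long are the forming bonds at each transition state? How far has each of them come? How high is each barrier, and does a name or a pairing stand apart?

Take the pairing of C5 with C3 and C6 with C2, under the name exo. The optimised structure has lengths of 1.99 Å for C5-C3 and 2.78 Å for C6-C2 at the transition state of the exo ortho path. C5-C3 stands at 49% of its change in bond order, and C6-C2 stands at 16% of its change in bond order. Keeping this pairing and changing the name to endo, the calculation has lengths of 2.01 Å for C5-C3 and 2.76 Å for C6-C2 at the transition state of the endo ortho path. C5-C3 stands at 48% of its change in bond order, and C6-C2 stands at 15% of its change in bond order.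

The other pairing joins C5 to C2 and C6 to C3. Under the name exo, the optimised geometry shows lengths of 2.53 Å for C5-C2 and 2.05 Å for C6-C3 at the transition state of the exo meta path. C5-C2 stands at 23% of its change in bond order, and C6-C3 stands at 47% of its change in bond order. Under the name endo, this pairing comes to lengths of 2.54 Å for C5-C2 and 2.05 Å for C6-C3 at the transition state of the endo meta path. C5-C2 stands at 22% of its change in bond order, and C6-C3 stands at 47% of its change in bond order.

With the four geometries in place, the next question is the height of each barrier. Unless something else is named, an energy here is an electronic energy at ωB97M-V/def2-TZVP on geometries from B3LYP-D3(BJ)/def2-SVP in the gas phase, and a barrier is counted from the separated molecules. The calculation sets the four paths side by side: in rising order of the barrier in electronic energy above the separated molecules at ωB97M-V/def2-TZVP//B3LYP-D3(BJ)/def2-SVP in the gas phase: the endo ortho path, 13.8 kcal/mol; the exo ortho path, 15.6 kcal/mol, and the endo meta path, 15.8 kcal/mol, and the exo meta path, 16.6 kcal/mol, about the same. The endo ortho path is favoured over the exo ortho path, of the paths computed: the barrier in electronic energy above the separated molecules at ωB97M-V/def2-TZVP//B3LYP-D3(BJ)/def2-SVP in the gas phase of the endo ortho path lies 1.8 kcal/mol below that of the exo ortho path. Across the two pairings, the barrier in electronic energy above the separated molecules at ωB97M-V/def2-TZVP//B3LYP-D3(BJ)/def2-SVP in the gas phase of the endo ortho path lies 2.0 kcal/mol below that of the endo meta path. The remaining gap is this: the barrier in electronic energy above the separated molecules at ωB97M-V/def2-TZVP//B3LYP-D3(BJ)/def2-SVP in the gas phase of the endo ortho path lies 2.8 kcal/mol below that of the exo meta path.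

What separates the four transition states? Which forming bond has come further in each? For the pairing of C5 with C3, C5-C3 is further along than C6-C2 at the transition state of the exo ortho path, and at the transition state of the endo ortho path, C5-C3 is further along than C6-C2. For the pairing of C5 with C2, C6-C3 is further along than C5-C2 at the transition state of the exo meta path, and at the transition state of the endo meta path, C6-C3 is further along than C5-C2. Where do the four structures stand along their paths? The transition state is early in all four paths.

What of the four products? In rising order of the reaction energy in electronic energy between the separate, relaxed molecules of the two sides at ωB97M-V/def2-TZVP//B3LYP-D3(BJ)/def2-SVP in the gas phase: the exo meta path, -47.7 kcal/mol, and the endo meta path, -47.6 kcal/mol, and the exo ortho path, -47.1 kcal/mol, and the endo ortho path, -46.8 kcal/mol, about the same.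

For comparison, the calculation also has a barrier of 7.7 kcal/mol in electronic energy above the separated molecules at B3LYP-D3(BJ)/def2-SVP in the gas phase on the exo ortho path. Its partner under the name endo has a barrier of 5.9 kcal/mol in electronic energy above the separated molecules at B3LYP-D3(BJ)/def2-SVP in the gas phase on the endo ortho path.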